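What can be read off the drawing before any number is asked for? The reactant is `[H]/N=[CH:8]/[C:4](C)(C)/[N:3]=[CH:9]/C`. C4 is a saturated carbon that carries two methyl groups, the imine carbon C8 and the imine nitrogen N3. C8 bears one hydrogen and is doubly bonded to a nitrogen that carries a hydrogen. N3 is doubly bonded to C9, and C9 bears one hydrogen and a methyl group. The product is `[H]/N=[CH:8]/[N+:3](=[CH:9]\C)[C-:4](C)C`. There C8 sits on N3, N3 is drawn with a positive charge, and C4 is drawn with a negative charge and keeps its two methyl groups. Two bonds are redrawn: C8-N3 forms and C4-C8 breaks. The migrating carbon moves from one atom to its direct neighbour.

What would one expect from that alone? The forecaster reasoned that the two methyl groups give the negative carbon no help, so that the product should lie high above the neutral reactant. It reasoned that a step so costly should have a late transition state. The forecaster thought that the old bond would have to lengthen to let C8 lean over, so it expected C4-C8 to change before C8-N3. The forecaster pictured the unsaturated migrating carbon bridging both ends, and it expected one stage with no intermediate. For the barrier it expected the cost of separating the charges to be the main part.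

Before any point of the path can be read, two conventions have to be known. On the energies: unless something else is named, an energy here is an electronic energy at B3LYP-D3(BJ)/def2-SVP in the gas phase, and a barrier is counted from the minimum at the reactant end of the path. On the bonds: by bond order is meant the Wiberg bond order in the IAO basis, by charge the IAO charge.

Where is the top of the path, and where do the three atoms stand there? The thing to look at is C8 between its two partners: 46% into the stretch of the path in which the bonds change, the electronic energy at B3LYP-D3(BJ)/def2-SVP in the gas phase stands at 51.5 kcal/mol above the minimum at the reactant end of the path; C8-N3 is 1.47 Å long (bond order 0.86), C4-C8 is 1.87 Å long (0.44). How high is that, stated as a barrier? The path's own level yields a barrier in electronic energy above the minimum at the reactant end of the path at B3LYP-D3(BJ)/def2-SVP in the gas phase that comes to 51.5 kcal/mol. A second level on the same geometries returns a barrier in electronic energy above the minimum at the reactant end of the path at ωB97M-V/def2-TZVP//B3LYP-D3(BJ)/def2-SVP in the gas phase that comes to 59.2 kcal/mol. As to the height, the blind forecast of 52.0 kcal/mol for the barrier in electronic energy above the minimum at the reactant end of the path at B3LYP-D3(BJ)/def2-SVP in the gas phase was 0.5 kcal/mol too high, which counts as a hit.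

Which of the two bonds is the one that moves ahead of the other? The blind forecast that C4-C8 would change before C8-N3 along the path does not hold: along the path C8-N3 changes before C4-C8.

How is the position of the top to be judged? By the bonds themselves: the forecast that the transition state would be late holds: judged by how far the bond changes have come, the transition state is late.

What remains to be asked beyond the top is how C8 stands to C4 on the way to the product end, and what the energy is there. In the calculation, 75% into the stretch of the path in which the bonds change, the electronic energy at B3LYP-D3(BJ)/def2-SVP in the gas phase stands at 46.0 kcal/mol above the minimum at the reactant end of the path; C8-N3 is 1.44 Å long (bond order 0.95), C4-C8 is 2.19 Å long (0.15).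

One question is left, whether the path holds a second event. The blind forecast that the path would run in one stage holds: the path has a single stage.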